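`C[C:6](C)=[C:3](N)[O:8][OH:5]`

Question: how does the hydrogen H5 travel from O5 to C6 in `CC(C)=C(N)OO`, where on the path does the transition state lie, and how high is the barrier?

Start with what the drawn structures show. In the labelled reactant `C[C:6](C)=[C:3](N)[O:8][OH:5]`, C6 carries two methyl groups and is joined to C3 by a double bond. C3 bears an amino group and the oxygen O8. O8 is bonded to O5, and O5 holds H5. In the product `C[CH:6](C)/[C:3](N)=[O+:8]\[O-:5]`, the former H5 sits on C6, O8 carries a formal positive charge and O5 a formal negative one. Four bonds are involved. C6-H5 forms. O5-H5 breaks. C3-C6 drops to a single bond. C3-O8 rises to a double bond. The reacting atoms O5, H5, C6, C3 and O8 make up a ring of five atoms at the transition state.

What would one expect from these structures alone? The forecaster reasoned that a neutral hydroperoxide passing into a charge-separated product should cost energy. It reasoned that the amino group on C3 would stabilise this product by sharing its lone pair. The forecaster thought that the amino and peroxy groups would both push electron density toward C6, so that C6 should take up H5 willingly. It expected the cyclic arrangement to distort the angle at O5, and it expected this together with the energy cost of the step to keep the barrier up. Because the step was thought to cost energy, the forecaster expected a late transition state. It expected O5-H5 to change before C6-H5. The forecaster pictured the reorganisation of the double bonds as accompanying the hydrogen motion continuously, so that the path should run in one stage.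

Now follow the path from the reactant end. Two conventions are needed here. On energies: unless something else is named, an energy here is an electronic energy at B3LYP-D3(BJ)/def2-SVP in the gas phase, and a barrier is counted from the minimum at the reactant end of the path. On the bonds: by bond order is meant the Wiberg bond order in the IAO basis, by charge the IAO charge.

The place to look near the start is the distance between H5 and the carbon that is to receive it, set against the bond that still holds H5 on oxygen. The calculation gives that 3% into the stretch of the path in which the bonds change, the electronic energy at B3LYP-D3(BJ)/def2-SVP in the gas phase stands at 11.0 kcal/mol above the minimum at the reactant end of the path; C6-H5 is 2.07 Å long (bond order 0.06), O5-H5 is 0.99 Å long (0.79).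

Next, look at the top of the energy profile and ask how H5 is shared between its two partners there. According to the calculation, 64% into that stretch the energy stands at 25.1 kcal/mol; C6-H5 is 1.39 Å long (bond order 0.45), O5-H5 is 1.30 Å long (0.41).

How high is the climb? For this hydrogen shift the calculation gives a barrier of 25.1 kcal/mol in electronic energy above the minimum at the reactant end of the path at B3LYP-D3(BJ)/def2-SVP in the gas phase. On the same geometries, the second method gives a barrier of 26.8 kcal/mol in electronic energy above the minimum at the reactant end of the path at ωB97M-V/def2-TZVP//B3LYP-D3(BJ)/def2-SVP in the gas phase. On the height: the blind forecast of 27.0 kcal/mol for the barrier in electronic energy above the minimum at the reactant end of the path at B3LYP-D3(BJ)/def2-SVP in the gas phase came out 1.9 kcal/mol too high, which counts as a hit.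

Where does the transition state lie? On this point, the blind forecast that the transition state would be late does not hold: judged by how far the bond changes have come, the transition state is central.

Do the two bonds to H5 change one after the other? On the sequence: the forecast that O5-H5 would change before C6-H5 along the path stays open: the calculation does not settle it.

Does the path pause anywhere between its two ends? On the course of the path as a whole, the forecast that the path would run in one stage holds: along the path the bonds change in one stage.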